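`Cc1ccc([C:8]2=[CH:6][CH:4]=[CH:2][C@@:7]2(C)[CH:1]=O)cc1`

Trust the drawing and nothing else to begin with. Ring carbon C7 carries a methyl group and a formyl group, whose carbon is C1. Its ring neighbour C8 carries a tolyl group and has a double bond to C6. C4 and C2 complete the ring with a double bond between them, and C2 is bonded to C7.

The step as drawn is `Cc1ccc([C:8]2=[CH:6][CH:4]=[CH:2][C@@:7]2(C)[CH:1]=O)cc1>>Cc1ccc([C@:8]2([CH:1]=O)[CH:6]=[CH:4][CH:2]=[C:7]2C)cc1`. The step drawn here, read from left to right, is a [1,5]-sigmatropic shift of an acyl group around a cyclopentadiene ring.

What must change? C1-C8 forms and C1-C7 breaks. C7-C2 and C6-C4 each rise to a double bond, while C8-C6 and C4-C2 each drop to a single bond. The formyl group ends up on C8, the carbon that bears the tolyl group, and C7 keeps its methyl group.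

The forecaster reasoned that the carbonyl carbon could bridge C7 and C8. It thought the carbonyl oxygen would accept electron density from the ring in that arrangement. It expected a barrier below that of a methyl shift for this reason. The forecaster expected a single concerted event through one transition state. It expected the breaking and forming bonds to change together. The forecaster reasoned that C8 would lose the conjugation of its aryl group with the diene. It expected a mildly uphill step and a central transition state.

None of that is taken on trust here. For all that comes next, the level is B3LYP-D3(BJ)/def2-SVP in the gas phase and the energies are given in electronic energy, unless something else is named; a barrier is counted from the minimum at the reactant end of the path. By bond order is meant the Wiberg bond order in the IAO basis.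

How long are C1-C8 and C1-C7 at a point on the rising side of the path? 25% into the stretch of the path in which the bonds change, the electronic energy at B3LYP-D3(BJ)/def2-SVP in the gas phase stands at 6.8 kcal/mol above the minimum at the reactant end of the path; C1-C8 is 2.14 Å long (bond order 0.14), C1-C7 is 1.62 Å long (0.79).

Where does the transition state stand between C7 and C8? The transition state lies at 49% of the stretch of the path in which the bonds change. As for its position, the blind forecast that the transition state would be central holds: judged by how far the bond changes have come, the transition state is central.

How high is it? The calculation gives a barrier of 14.6 kcal/mol in electronic energy above the minimum at the reactant end of the path at B3LYP-D3(BJ)/def2-SVP in the gas phase. Right beside it stands a barrier of 14.3 kcal/mol in electronic energy above the minimum at the reactant end of the path at ωB97M-V/def2-TZVP//B3LYP-D3(BJ)/def2-SVP in the gas phase. On the height, the blind forecast of 18.0 kcal/mol for the barrier in electronic energy above the minimum at the reactant end of the path at B3LYP-D3(BJ)/def2-SVP in the gas phase lies 3.4 kcal/mol over the calculated value. The blind forecast that the path would run in one stage holds: the path runs in one stage.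

Do C1-C7 and C1-C8 change together? C1-C7 is half changed at 45% of the stretch of the path in which the bonds change, and C1-C8 is half changed at 51% of that stretch. Concerning the sequence, the blind forecast that the two bonds would change together along the path has the numbers leaning against it: they put the breaking of C1-C7 ahead, though not by enough on every measure for a firm call.

Beyond the transition state, what has become of C1-C8 and C1-C7? 76% into the stretch of the path in which the bonds change, the electronic energy at B3LYP-D3(BJ)/def2-SVP in the gas phase stands at 7.8 kcal/mol above the minimum at the reactant end of the path; C1-C8 is 1.62 Å long (bond order 0.80), C1-C7 is 2.17 Å long (0.13).

The point at 76% of that stretch is not the path's end: its energy stands 5.1 kcal/mol above the minimum at the product end of the path. The step carries a reaction energy of 2.7 kcal/mol in electronic energy between the minima at the two ends of the path at B3LYP-D3(BJ)/def2-SVP in the gas phase.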